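`C[N+:6](=[CH2:2])[N-:9]C(=O)C(F)(F)F.C/[CH:4]=[CH:8]\OC(F)(F)F>>C[N:6]1[CH2:2][C@@H:4](C)[C@@H:8](OC(F)(F)F)[N:9]1C(=O)C(F)(F)F`

`C[N+:6](=[CH2:2])[N-:9]C(=O)C(F)(F)F.C/[CH:4]=[CH:8]\CC#N>>C[N:6]1[CH2:2][C@@H:4](C)[C@@H:8](CC#N)[N:9]1C(=O)C(F)(F)F`

As drawn, from left to right, either reaction is a 1,3-dipolar cycloaddition of an azomethine imine to an alkene.

One swap separates the two: the group on C8 of the alkene is trifluoromethoxy in the trifluoromethoxy member and cyanomethyl in the cyanomethyl member. The trifluoromethoxy group is attached to C8 through its oxygen, with a trifluoromethyl group on that oxygen. The cyanomethyl group is attached to C8 through a methylene carbon, with a cyano group on that carbon.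

Everything else in the drawing is shared. The azomethine imine is the same molecule in both: C2 is a methylene end, doubly bonded to N6, which carries a methyl group and the formal positive charge. N6 is bonded to N9, which carries the formal negative charge and a trifluoroacetyl group. In the alkene, C4 carries a methyl group and a hydrogen, C8 carries a hydrogen and the varied group, and the two substituents stand cis across C4-C8.

In both reactions two bonds form: C2-C4 and N9-C8. No bond breaks as drawn. C2-N6 drops to a single bond, C4-C8 drops to a single bond, and the formal charges are gone. The varied group therefore sits directly on an atom that gains a bond.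

Each product is a neutral, saturated five-membered ring with two adjacent nitrogens. Going round it: N6, C2, C4, C8, N9, and back to N6. The methyl stays on N6, the trifluoroacetyl group on N9, the other methyl on C4 and the varied group on C8, and C4 and C8 are drawn as stereocentres.

No structure is optimised anew for either level: the geometries are those of B3LYP-D3(BJ)/def2-SVP; the numbers compared are electronic energies in the gas phase; for either member a barrier is the height above the separated molecules; two barriers that lie 1.0 kcal/mol or less apart count as too close to call. The members are compared by their endo transition states, and the exo ones are left out.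

At B3LYP-D3(BJ)/def2-SVP the calculation gives 8.3 kcal/mol for the trifluoromethoxy member and 4.3 kcal/mol for the cyanomethyl member, a gap of 4.0 kcal/mol with the cyanomethyl member as the lower.

The trifluoromethoxy member's barrier stands at 15.6 kcal/mol and the cyanomethyl member's at 12.7 kcal/mol at ωB97M-V/def2-TZVP: the cyanomethyl member has the lower barrier, by 2.9 kcal/mol.

Between B3LYP-D3(BJ)/def2-SVP and ωB97M-V/def2-TZVP the two barriers move by +7.3 kcal/mol (the trifluoromethoxy member) and +8.4 kcal/mol (the cyanomethyl member); taken as the cyanomethyl member's barrier less the trifluoromethoxy member's, the gap is -4.0 kcal/mol at B3LYP-D3(BJ)/def2-SVP and -2.9 kcal/mol at ωB97M-V/def2-TZVP, a move of 1.1 kcal/mol.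

Over 105 counted pairs, made of 134 reactions of this class, the same change of level moves a barrier by 5.4 kcal/mol in the median and a pair's gap by 0.4 kcal/mol, sizes without sign; eight of ten gaps move by 0.9 kcal/mol or less; the order that is called at B3LYP-D3(BJ)/def2-SVP, in 79 pairs, stands at ωB97M-V/def2-TZVP in 70, is turned round in 1 and is too close to call in 8; this pair is among those counted.

When a further pair of the class is taken up, the gap at ωB97M-V/def2-TZVP is usually found within 0.9 kcal/mol of the gap at B3LYP-D3(BJ)/def2-SVP; a barrier by itself moves by 5.4 kcal/mol in the median, at least twice as far as a gap (0.4 kcal/mol); none of these numbers says how accurate either level is.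

For this pair the gap's move is 1.1 kcal/mol: beyond the 0.9 kcal/mol that covers eight cases of ten; and the order stands: the lower barrier is the cyanomethyl member's at B3LYP-D3(BJ)/def2-SVP and at ωB97M-V/def2-TZVP.

How often such an estimate holds was counted on some computed cases of the class; for further cases it may hold less often.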